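Look at what sits on the reacting atoms in the reaction as drawn: `[CH:3]#[N+:2][NH-:6].CN(c1ccccc1)[C:1]#[N:7]>>CN(c1ccccc1)[c:1]1[nH:6][n:2][cH:3][n:7]1`. The step drawn here, read from left to right, is a 1,3-dipolar cycloaddition of a nitrile imine to a nitrile.

Which groups stand there? In the nitrile imine, C3 carries one hydrogen and a triple bond to N2, N2 carries the formal positive charge, and N6, singly bonded to N2, carries one hydrogen and the formal negative charge. The other reactant is a cyanamide: the nitrile carbon C1, triply bonded to N7, is joined to an amino nitrogen that bears a methyl group and a phenyl ring. And N7? It carries no substituent. What stands on the right? One neutral molecule, a triazole with the amino group on C1 and a ring of five atoms: C1, N6, N2, C3 and N7. Which bonds are new? C3-N7 forms, joining the carbon end of the nitrile imine to the nitrile nitrogen, and N6-C1 forms, joining the nitrogen end of the nitrile imine to the nitrile carbon. Which are gone? None of the drawn links between atoms is lost: C3-N2 and N7-C1, triple on the left, are ring bonds on the right.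

Electronic energies in the gas phase are used throughout; by reaction energy is meant the difference between the separate, relaxed molecules of the two sides; the geometries come from B3LYP-D3(BJ)/def2-SVP and stay the same at both levels. For this step the calculation gives a reaction energy of -80.3 kcal/mol at B3LYP/def2-SVP and of -85.3 kcal/mol at B3LYP-D3(BJ)/def2-SVP; that is a shift of -5.0 kcal/mol. For this class (63 counted steps), the shift has a median of -6.2 kcal/mol, eight of ten from -7.2 kcal/mol to -4.5 kcal/mol; this step, one of those counted, lies inside that span. With a further step of this class in hand, the reaction energy at B3LYP-D3(BJ)/def2-SVP is estimated as the one at B3LYP/def2-SVP less 6.2 kcal/mol, allowing 1.7 kcal/mol, that span's farthest reach from its median; such a margin covers the move from one level to the other and says nothing of the error left at the second. On this step: -80.3 kcal/mol less 6.2 kcal/mol gives -86.5 kcal/mol; at B3LYP-D3(BJ)/def2-SVP the calculation gives -85.3 kcal/mol, 1.2 kcal/mol away, inside the margin.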